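`C[O:4][CH:2](C)[CH3:8]`

Question: which bonds change when the ether at the start of this step gives off methane, and how far is the barrier of the step corrected?

In the reactant, C2 bears H2, the methyl group C8, a second methyl group and O4, and O4 carries its own methyl group: `C[O:4][CH:2](C)[CH3:8]` gives `C[O+:4]=[C-:2]C` and `[CH4:8]`. This step is classed by the bonds that change in it: a carbon-hydrogen bond forms, a carbon-carbon bond breaks, a carbon-hydrogen bond breaks and a carbon-oxygen single bond becomes a double bond; the other members are steps that start from one molecule, taken from two public data sets and computed anew, that share this pattern. For the class it counts which bonds change and which of them share an atom, nothing else in the molecule; no member has more than 10 non-hydrogen atoms.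

The reactant is one open-chain ether, drawn with no ring and no formal charge. The two methyl groups on C2 are equivalent as drawn, and the labels mark C8 as the one whose bond to C2 breaks. Two bonds break, C2-H2 and C2-C8, and both of them start from the same carbon. One new bond forms, C8-H2, and H2 and C8 make up the methane. At the saddle point, C2, C8 and H2 form a ring of three atoms, and O4 lies outside it. O4-C2 rises to a double bond. In the product, C2 has two neighbours, O4 and a methyl group, and bears a negative formal charge, while O4 bears a positive formal charge on the atom next to it.

In this class one molecule passes through the saddle point; its barriers here are measured from the minimum at the reactant end of the path, at B3LYP-D3(BJ)/def2-SVP, gas phase, on that level's own geometries and harmonic frequencies. Vibrations keep half a quantum each even at absolute zero: the zero-point energy; its change on the way to the saddle point goes into the barrier. This step's barrier: 81.9 kcal/mol in electronic energy, 76.6 kcal/mol with zero-point energy; the correction is -5.3 kcal/mol. 199 steps counted for the class: a median correction of -4.3 kcal/mol, four in five between -5.3 kcal/mol and -3.2 kcal/mol; this step's correction lies at the lower end of that range. A margin of 1.1 kcal/mol around the electronic barrier less 4.3 kcal/mol took in at least four in five of these steps: keep it for a further step. Tried on this step: 81.9 kcal/mol with 4.3 kcal/mol taken off comes to 77.6 kcal/mol; the calculation gives 76.6 kcal/mol: 1.0 kcal/mol off, inside the margin.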